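On the board we have two molecules, `[CH2:4]=[CH:2][CH:5]=[O:7]` and `C1CO[CH:9]=[CH:1]C1`, and the ring-fused product `C1CO[C@@H:9]2[O:7][CH:5]=[CH:2][CH2:4][C@@H:1]2C1`. One reactant is an open chain, a vinyl group joined to an aldehyde group; the other is a six-membered ring holding one oxygen next to a carbon-carbon double bond. Two bonds form, C4-C1 and O7-C9, and none breaks. To fix the names, partner A is `[CH2:4]=[CH:2][CH:5]=[O:7]`, which bears C2, C4, C5 and O7, and partner B is `[CH:1]1=[CH:9]OCCC1`, which bears C1 and C9. In the calculation the reactant end of the path is one complex in which the two partners lie side by side.

Atom by atom, the IAO charge, at B3LYP-D3(BJ)/def2-SVP, in e at the reactant end of the path, then at the transition state, then at the product end: C4 -0.21, -0.18, -0.24; C2 -0.19, -0.28, -0.24; C5 0.25, 0.17, 0.05; O7 -0.40, -0.48, -0.36; C1 -0.24, -0.21, -0.13; C9 0.06, 0.17, 0.28.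

C9 is the ring carbon of the double bond that carries the ring oxygen, and in the product it sits between two oxygens; on the way to the transition state C9 has become more positive by 0.11 e: the largest such shift among the labelled atoms. Signs left aside, there is more charge on the labelled atoms at the transition state than at the reactant end of the path or at the product end.

The Wiberg bond orders (IAO basis, at B3LYP-D3(BJ)/def2-SVP) of the bonds that change, again at the reactant end of the path, the transition state and the product end: C4-C1 0.01, 0.52, 0.99; O7-C9 0.00, 0.20, 0.90; C2-C5 1.06, 1.36, 1.82; C4-C2 1.88, 1.37, 1.03; C5-O7 1.85, 1.55, 1.06; C1-C9 1.80, 1.34, 0.96.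

C4 is the methylene end of the vinyl group and C1 the alkene carbon next to a ring methylene, while O7 is the aldehyde oxygen; the reacting atoms close a ring of six atoms at the exo transition state. We read that of the bonds that form or break, C4-C1, which forms, has come furthest at the transition state, 52% of its change in bond order, and O7-C9, which forms, least, 22%.

Both molecules have to change shape to bring C4 to C1 and O7 to C9, and to reach its shape at the transition state partner A needs 19.7 kcal/mol of electronic energy and partner B 11.0 kcal/mol at B3LYP-D3(BJ)/def2-SVP in the gas phase: the larger part of the distortion is partner A's. Against that cost the calculation sets an electronic interaction energy of -13.9 kcal/mol between the two distorted partners at the transition state at B3LYP-D3(BJ)/def2-SVP in the gas phase. Added up over the changing bonds that end at one atom, the Wiberg orders at the reactant end of the path, at the transition state and at the product end come to: C9 (O7-C9 and C1-C9): 1.80, 1.54, 1.86, lowest at the transition state.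

For the step that joins the aldehyde chain to the oxygen ring, we arrive at a barrier of 23.3 kcal/mol in electronic energy above the separated molecules at ωB97M-V/def2-TZVP//B3LYP-D3(BJ)/def2-SVP in the gas phase.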